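Read as drawn, `[CH2:3]=[CH2:8].C=C[CH:7]([OH:1])[CH3:4]>>C=C[CH:7]=[O:1].[CH3:3][CH2:8][CH3:4]` places a hydroxyl group, a methyl group, a vinyl group and one hydrogen on a single carbon, C7, of the secondary alcohol, and it places hydrogens alone on C3 and C8, the two carbons of ethene. A class means here the same pattern of bonds that form, break or change their order, between the same elements; its members are steps of two public data sets, computed anew. Two atoms pass from the alcohol to ethene: the hydroxyl hydrogen H1 and the methyl carbon C4. H1 stands on O1 and C4 stands on C7, and O1 and C7 are bonded to each other. The two atoms that leave the alcohol therefore sit on neighbouring atoms of it. Ethene receives them at its two ends, H1 at C3 and C4 at C8. The O1-H1 bond breaks and the C4-C7 bond breaks. The C3-H1 bond forms and the C8-C4 bond forms. C7-O1 rises to a double bond, and C8-C3 drops to a single bond. The vinyl group on C7 stands outside these changes: its carbon-carbon double bond is drawn in the alcohol and in the product alike. All the structures are neutral as drawn. At the saddle point the reacting atoms form a ring of six atoms, running O1, H1, C3, C8, C4, C7 and back to O1. New in the products are a carbonyl group in propenal, `C=C[CH:7]=[O:1]`, whose carbon C7 now bears O1, the vinyl group and one hydrogen, and a three-carbon chain in propane, `[CH3:3][CH2:8][CH3:4]`, with C8 at its centre and the former H1 on C3.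

Gas phase, electronic energies, barriers from the separated molecules; the geometries come from B3LYP-D3(BJ)/def2-SVP. Between B3LYP/def2-SVP and B3LYP-D3(BJ)/def2-SVP this step's barrier moves by -5.5 kcal/mol: from 81.0 kcal/mol to 75.5 kcal/mol. The 68 steps of its class computed alike show -6.6 kcal/mol in the median for that change, eight of ten between -8.1 kcal/mol and -5.6 kcal/mol: this step lies over the upper end of that span. Add the class's median to a barrier at B3LYP/def2-SVP: in eight of ten or more of these steps the sum lay within 1.5 kcal/mol of the barrier at B3LYP-D3(BJ)/def2-SVP; on a next step of the class allow for as much. This step's own sum, 74.4 kcal/mol, misses its barrier at B3LYP-D3(BJ)/def2-SVP by 1.1 kcal/mol: within the allowance; the allowance is the longer of the span's two sides, so a step beyond the span's nearer end can still lie within the allowance; taken as it is, the barrier at B3LYP/def2-SVP misses that at B3LYP-D3(BJ)/def2-SVP by 5.5 kcal/mol; this step is one of the 68 steps counted.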